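The bonds to be made and broken are read from the labelled reaction `C=C[C:1](C)=[C:7]=O.C1[CH:4]=[CH:5]1>>C=C[C@:1]1(C)[C:7](=O)[C@H:4]2C[C@@H:5]12`. The step drawn here, read from left to right, is a [2+2] cycloaddition of a ketene with an alkene to a cyclobutanone. Two bonds have to be made, C1-C5 and C7-C4, and none of the drawn bonds breaks. In the same step, C1-C7 drops to a single bond, and C4-C5 drops to a single bond.

The ketene `C=C[C:1](C)=[C:7]=O` has C7 at its centre: this carbon carries a double bond to oxygen and a double bond to C1, and it bears no hydrogen. C1 bears no hydrogen either; its two further substituents are a methyl group and a vinyl group. The carbon-carbon double bond of the vinyl group is attached directly to C1 and stands unchanged on both sides of the reaction as drawn. The carbon-oxygen double bond at C7 also stands on both sides.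

The alkene partner `C1[CH:4]=[CH:5]1` is cyclopropene, a three-membered ring of C4, C5 and one unlabelled methylene carbon. C4 and C5 are joined by the double bond of the ring, each bears one hydrogen, and each is bonded to the methylene carbon. The labels fix the pairing: C1 of the ketene meets C5, and C7 meets C4.

The product `C=C[C@:1]1(C)[C:7](=O)[C@H:4]2C[C@H:5]21` contains a new four-membered ring of C1, C7, C4 and C5, fused to the three-membered ring through their shared C4-C5 edge. C7 is now a ring carbonyl carbon, C1 is a quaternary carbon bearing the methyl and vinyl groups, and C1, C4 and C5 are drawn as stereocentres.

Both barriers count from the separated molecules, at B3LYP-D3(BJ)/def2-SVP in the gas phase, with geometries and harmonic frequencies of that level; in this class two molecules meet at the saddle point. Zero-point energy is what a molecule's vibrations keep at absolute zero; a barrier takes in its change from starting point to saddle point. A correction of +0.8 kcal/mol leads from 16.1 kcal/mol in electronic energy to 16.9 kcal/mol with zero-point energy. In the 86 reactions counted for this class the median correction is +1.4 kcal/mol, four in five from +0.9 kcal/mol to +1.9 kcal/mol. What to try on a further reaction of the class: add 1.4 kcal/mol, allow a margin of 0.5 kcal/mol; at least four cases in five stayed inside that. For this reaction the sum is 17.5 kcal/mol, the computed barrier 16.9 kcal/mol: a gap of 0.6 kcal/mol, outside the margin.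

How often such an estimate holds was counted on some computed cases of the class; for further cases it may hold less often.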